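Each partner in this case carries a trifluoromethyl group on or next to a reacting atom, and one of them carries a formyl group as well. The reaction as drawn is `FC(F)(F)[C:9]#[N+:8][O-:7].O=C/[CH:4]=[CH:1]/C(F)(F)F>>O=C[C@@H:4]1[C:9](C(F)(F)F)=[N:8][O:7][C@H:1]1C(F)(F)F`. The nitrile oxide offers a three-atom chain of C9, N8 and O7, with a triple bond between C9 and N8, a formal positive charge on N8 and a formal negative charge on O7. Its trifluoromethyl group stands on C9, and O7 is bonded to N8 alone. The alkene offers C4 and C1, joined by a double bond drawn trans, and each of these two carbons holds one hydrogen. The formyl group stands on C4 and the trifluoromethyl group on C1.

Which end of the chain goes to which alkene carbon? The product settles that as drawn: C9 is bonded to C4 and O7 to C1, so the carbon of the nitrile oxide meets the carbon bearing the formyl group, and the oxygen meets the carbon bearing the trifluoromethyl group. Two bonds form, C9-C4 and O7-C1. C9-N8 drops to a double bond, and C4-C1 drops to a single bond. O7-N8 is drawn as a single bond on both sides of the arrow, and N8 and O7 carry no formal charge in the product. The product is a five-membered ring running C4, C9, N8, O7, C1 and back to C4, so the ring carbon with the formyl group has a carbon bearing a trifluoromethyl group on each side. The carbon-oxygen double bond of the formyl group lies outside the reacting atoms and is drawn the same on both sides. Every atom of both partners ends up in the product, and no hydrogen moves.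

All of this is one step with one transition state. In that transition state the formyl group's carbonyl is s-cis to the reacting C4-C1 double bond, and at the saddle point the reacting atoms form a ring of five atoms. The drawing fixes which atoms are joined, and it gives no energy. How high is the barrier to this step?

Energies are electronic, at B3LYP-D3(BJ)/def2-SVP; the barrier is counted from the complex of the two partners; each number in a solvent rests on single points at the gas-phase geometries and is set against the gas phase; 0.5 kcal/mol or less counts as about the same. The calculation gives the step a barrier of 11.3 kcal/mol in the gas phase. The conductor-like model leaves the barrier unchanged to the tenth of a kcal/mol in acetonitrile and leaves it unchanged to the tenth of a kcal/mol in toluene: both count as about the same as in the gas phase. SMD raises the barrier by 0.5 kcal/mol in acetonitrile and raises it by 0.8 kcal/mol in toluene: the first counts as about the same as in the gas phase. Between the conductor-like model and SMD the barrier differs most for toluene: by 0.8 kcal/mol, SMD's being the higher. By charge is meant the IAO charge. The labelled atoms are C1 and C4 of the alkene and C9, N8 and O7 of the nitrile oxide; at them C9-C4 and O7-C1 form, C9-N8 drops to a double bond and C4-C1 drops to a single bond. The labelled atoms bear 0.18 e less charge, whatever its sign, at the transition state than at the reactant end of the path. Of every 100 steps computed alike whose labelled atoms bear over 0.10 e less charge, signs aside, at the transition state, acetonitrile in the conductor-like model lowers the barrier in 31, leaves it about the same in 36 and raises it in 33: this step is one of the 36 with about the same barrier; in SMD acetonitrile leaves this step's barrier about the same.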